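The bonds to be made and broken are named by the atom labels in this reaction: `N[NH:1][CH3:9].N/[CH:6]=[CH:4]/O>>N[N:1]=[CH2:9].N[CH2:6][CH2:4]O`. The steps classed with this one are steps that start from two molecules, taken from a public data set and computed anew; they share one pattern of bonds with it: two carbon-hydrogen bonds form, a carbon-hydrogen bond breaks, a hydrogen-nitrogen bond breaks, a carbon-nitrogen single bond becomes a double bond and a carbon-carbon double bond becomes a single bond. The sorting looks at the changing bonds and at which of them share an atom, at nothing beyond in the molecules; the members hold up to 10 non-hydrogen atoms.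

One molecule is methylhydrazine, `[CH3:9][NH:1]N`. Its N1 carries H1, the methyl carbon C9 and an amino group. C9 carries three hydrogens as drawn, and H9 is the one that moves. The other molecule, `N/[CH:6]=[CH:4]/O`, is a two-carbon alkene with a double bond between C4 and C6, drawn trans. C6 carries an amino group and C4 a hydroxyl group, and each of these carbons has one hydrogen of its own. C9-H9 breaks and H9 goes over to C4, where H9-C4 forms. N1-H1 breaks and H1 goes over to C6, where H1-C6 forms. C9-N1 rises to a double bond and C4-C6 drops to a single bond. At the saddle point the reacting atoms H9, C9, N1, H1, C6 and C4 form a ring of six atoms. The products are the hydrazone of formaldehyde, `[CH2:9]=[N:1]N`, with C9 as its methylene end, and ethanolamine, `N[CH2:6][CH2:4]O`, in which C4 and C6 are each a methylene carbon, C4 with the hydroxyl group and C6 with the amino group.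

On geometries from B3LYP-D3(BJ)/def2-SVP throughout: electronic energies in the gas phase, with barriers from the separated molecules. +10.6 kcal/mol: by so much this step's barrier moves from B3LYP-D3(BJ)/def2-SVP, 40.0 kcal/mol, to ωB97M-V/def2-TZVP, 50.6 kcal/mol. The class's own record, 62 steps computed alike: a median move of +10.6 kcal/mol, eight of ten from +9.3 kcal/mol to +12.2 kcal/mol: this step lies inside that span. Add the class's median to a barrier at B3LYP-D3(BJ)/def2-SVP: in eight of ten or more of these steps the sum lay within 1.6 kcal/mol of the barrier at ωB97M-V/def2-TZVP; on a next step of the class allow for as much. Taken as it is, this step's barrier at B3LYP-D3(BJ)/def2-SVP misses the one at ωB97M-V/def2-TZVP by 10.6 kcal/mol; adding the median gives 50.6 kcal/mol and leaves 0.0 kcal/mol: within the allowance. This step belongs to the 62 steps counted.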